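Take the step as drawn, `[CH:8]#[N+:7][CH2-:2].c1ccc(C[C:6]#[CH:9])nc1>>c1ccc(C[C:6]2=[CH:9][CH2:2][N:7]=[CH:8]2)nc1`, and look with me at what sits on the reacting atoms. Partner A is `[CH:8]#[N+:7][CH2-:2]`, which bears C2, N7 and C8, and partner B is `[CH:9]#[C:6]Cc1ccccn1`, which bears C6 and C9. In partner A, C2 is a methylene end with a formal negative charge, N7 bears a formal positive charge, and C8 carries one hydrogen and a triple bond to N7. In partner B, C6 and C9 share a triple bond. C9 carries one hydrogen. C6 carries a methylene group, and that group links to a pyridine ring at the carbon next to the ring nitrogen.

As drawn, from left to right, this step is a 1,3-dipolar cycloaddition of a nitrile ylide to an alkyne.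

Which bonds have to change? Two new bonds form, C8-C6 and C2-C9. C6-C9 and N7-C8 each drop to a double bond. The product holds a new five-membered ring. A convention to carry with you: by bond order is meant the Wiberg bond order in the IAO basis, by charge the IAO charge, at B3LYP-D3(BJ)/def2-SVP.

What would you expect from the drawing alone? The forecaster reasoned that a nitrile ylide would be strongly nucleophilic. It expected the filled orbital of partner A to work on the empty orbital of partner B. The forecaster reasoned that the filled orbital would be largest on C2 (probably a mistake, since in a simple nitrile ylide it is usually largest on the nitrile carbon, here C8) and that the empty one would be largest on C9. C2-C9 should therefore lead at the transition state, short and further along in bond order. C8-C6 should lag and stay long. The forecaster judged C8 to be the less nucleophilic end of the dipole, though it is probably the more nucleophilic one, and thought the pyridylmethyl arm would encumber C6. For the barrier it reasoned that a very reactive dipole should need a low electronic climb, and that tying two molecules together would add an entropic penalty.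

Now open up the transition state. The optimised structure has C8-C6 at 2.44 Å and C2-C9 at 2.44 Å at the transition state. The forecast of 2.62 Å for C8-C6 was 0.18 Å too long. The forecast of 2.22 Å for C2-C9 was 0.22 Å too short.

How far has each bond come? C8-C6 has made 19% of its change in bond order, and C2-C9 has made 22% of its change in bond order. The calculation adds a synchronicity of 0.94 at the transition state. As for the pair of new bonds, the blind forecast that C2-C9 would be further along than C8-C6 at the transition state does not hold: C2-C9 and C8-C6 are about equally far along at the transition state. Inside the partners, the structure also shows a bond order of 2.64 for C6-C9 at the transition state and a bond order of 1.47 for N7-C2. Where on the path does this lie? The transition state is early, and along the path the bonds change in one stage.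

Which partner gives up electrons? Partner A has given up 0.09 e of charge at the transition state, and partner B has taken up 0.09 e of charge at the transition state.

Energies come next, and here the level is PBE0-D3(BJ)/def2-TZVP//B3LYP-D3(BJ)/def2-SVP in the gas phase, energies are told in free energy (harmonic, 1 M) and a barrier is measured from the separated molecules, save where something else is named. Bending each partner into its shape at the saddle point has a price. The electronic distortion energy of partner A at B3LYP-D3(BJ)/def2-SVP in the gas phase, 10.7 kcal/mol, is larger than that of partner B, 7.1 kcal/mol. Set against that cost is an electronic interaction energy of -11.6 kcal/mol between the two distorted partners at the transition state at B3LYP-D3(BJ)/def2-SVP in the gas phase.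

How high is the barrier? The calculation gives a 16.9 kcal/mol barrier in free energy (harmonic, 1 M) above the separated molecules at PBE0-D3(BJ)/def2-TZVP//B3LYP-D3(BJ)/def2-SVP in the gas phase. The blind forecast of 20.0 kcal/mol for the barrier in free energy (harmonic, 1 M) above the separated molecules at PBE0-D3(BJ)/def2-TZVP//B3LYP-D3(BJ)/def2-SVP in the gas phase was 3.1 kcal/mol too high.

Where does the step end? It ends with a reaction energy of -81.7 kcal/mol in free energy (harmonic, 1 M) between the separate, relaxed molecules of the two sides at PBE0-D3(BJ)/def2-TZVP//B3LYP-D3(BJ)/def2-SVP in the gas phase.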